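`C[c:2]1[n:1][n:4][cH:10][n:6][n:9]1.[CH2:7]=[CH2:11]>>C[C@@:2]12[N:1]=[N:4][C@@H:10]([N:6]=[N:9]1)[CH2:11][CH2:7]2`

`C[c:2]1[n:1][n:4][cH:10][n:6][n:9]1.CO[CH:7]=[CH2:11]>>CO[C@H:7]1[C@:2]2(C)[N:1]=[N:4][C@@H:10]([N:6]=[N:9]2)[CH2:11]1`

One class holds both reactions shown: taken from left to right as drawn, either one is a Diels-Alder reaction of an azine with an alkene or allene.

One group separates the two reactions: C7 bears a hydrogen atom in the hydrogen member and a methoxy group in the methoxy member. The left-hand side of each holds two molecules. One is a six-membered ring of four nitrogen atoms and two carbon atoms, in the order C2, N1, N4, C10, N6, N9, with a methyl group on C2 and a hydrogen atom on C10. The other is an alkene with a double bond between C7 and C11: ethene in the hydrogen member, methoxyethene in the methoxy member. The right-hand side of each holds one molecule, a bicyclic cage in which the bridgehead carbons C2 and C10 are joined by three two-atom bridges: N1 and N4, N9 and N6, C7 and C11. In both members two bonds are new there, C2-C7 and C10-C11. No pair of atoms loses its bond as drawn: C7-C11, C2-N1, C2-N9, N4-C10 and N6-C10 drop to a single bond, and N1-N4 and N9-N6 rise to a double bond. The methoxy group is attached through its oxygen atom directly to C7, an atom whose bonds change: on the left-hand side C7 is one end of the alkene double bond, and on the right-hand side it is the bridge carbon bonded to C2 and C11.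

Lower means more negative or less positive, and a lower member is named only where the two differ by more than 1.0 kcal/mol; one definition serves both members: right-hand side less left-hand side, taken between the separate, relaxed molecules of the two sides; what is compared throughout is the reaction energy at B3LYP-D3(BJ)/def2-SVP in the gas phase; neither kind of energy has structures of its own: structures and harmonic frequencies are those of B3LYP-D3(BJ)/def2-SVP; the zero-point-corrected energy of a molecule is its electronic energy together with what its harmonic vibrations hold at absolute zero. Taken in electronic energy, the reaction energy is -24.9 kcal/mol in the hydrogen member's case and -17.0 kcal/mol in the methoxy member's: a difference of 7.9 kcal/mol, and the hydrogen member lies lower. In the zero-point-corrected energy the reaction energy of the hydrogen member is -19.6 kcal/mol and that of the methoxy member -13.0 kcal/mol; the hydrogen member's reaction energy is the lower of the two, by 6.6 kcal/mol. The difference, the methoxy member's reaction energy less the hydrogen member's, is what a formal exchange would cost or give: the methoxy member's reaction forwards together with the hydrogen member's backwards. As the kind of energy changes, the hydrogen member's reaction energy shifts by +5.3 kcal/mol, the methoxy member's by +4.0 kcal/mol; the difference between the two changes by 1.3 kcal/mol, from +7.9 kcal/mol to +6.6 kcal/mol. In this class, where 319 pairs of 277 reactions are counted, by size, reaction energies shift by 4.3 kcal/mol in the median and differences change by 0.3 kcal/mol; eight in ten differences change by no more than 0.6 kcal/mol; 233 pairs can be ranked in electronic energy, and in the zero-point-corrected energy the ranking is unchanged in 214, reversed in none and lost, as too close, in 19; this pair was itself counted for the class. For a pair of the class that was not counted, the difference in electronic energy serves as the estimate in the zero-point-corrected energy, to within 0.6 kcal/mol eight times out of ten; the ranking is kept in 214 of 233 ranked pairs; one reaction energy alone shifts by 4.3 kcal/mol in the median, at least double the 0.3 kcal/mol of a difference; what is measured is the change of the kind of energy, not the error of the harmonic treatment. In this pair the difference changes by 1.3 kcal/mol, outside the rule's 0.6 kcal/mol; the hydrogen member stays the lower member, in electronic energy and in the zero-point-corrected energy.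

How often such an estimate holds was counted on some computed cases of the class; for further cases it may hold less often.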